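Look at the ring of six atoms at the saddle point, a boat, in which the bonds of this step change, and take its atoms from the reaction as drawn: `CO[B:7](OC)[CH2:3][CH:4]=[CH2:8].c1csc([CH:9]=[O:2])c1>>CO[B:7](OC)[O:2][C@@H:9](c1cccs1)[CH2:8][CH:4]=[CH2:3]`. Which atoms are they? Walk round that ring at the saddle point: B7, C3, C4, C8, C9, O2, and back to B7. Four of them come from the allyl boron compound `C=CCB(OC)OC`, and two come from the aldehyde `O=Cc1cccs1`.

Start on the left. Boron B7 carries two methoxy groups and the allyl chain, which runs from C3, the methylene carbon on boron, through C4 to the end carbon C8, with the double bond between C4 and C8. Now the partner. The aldehyde carbon C9 stands on a five-membered ring with one sulfur atom, and C9 is double-bonded to O2.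

What has to happen to reach the product `[CH2:3]=[CH:4][CH2:8][C@@H:9]([O:2][B:7](OC)OC)c1cccs1`? Read the labels across the arrow. C8 ends up on C9, so C8-C9 forms. O2 ends up on boron, so B7-O2 forms. Boron has parted from C3, so C3-B7 breaks. And what becomes of the double bond of the chain? It has shifted: C8-C4 drops to a single bond and C4-C3 rises to a double bond. In the aldehyde part, O2-C9 drops to a single bond. So you have two bonds forming and one breaking, all in the same step.

What sits on boron in the product? Three oxygen atoms: the two of the methoxy groups and O2. And C9 is now a stereocentre, with hydrogen, O2, the sulfur ring and C8 around it.

How high is the barrier of this step? No structure was relaxed in a solvent: each number there rests on single points at the gas-phase geometries and is set against the gas phase; energies are electronic, at B3LYP-D3(BJ)/def2-SVP, the barrier counted from the complex of the two partners; 0.5 kcal/mol or less counts as about the same. The calculation gives the allyl transfer a barrier of 12.3 kcal/mol in the gas phase. In the conductor-like model acetonitrile raises the barrier by 0.7 kcal/mol and toluene raises it by 0.4 kcal/mol: the second counts as about the same as in the gas phase. In SMD acetonitrile raises the barrier by 0.6 kcal/mol and toluene raises it by 0.5 kcal/mol: the second counts as about the same as in the gas phase. The conductor-like model and SMD lie within 0.5 kcal/mol of each other in the barrier, for each solvent. The sulfur ring and both methoxy groups are drawn unchanged on both sides of the arrow. Charges are IAO charges. The labelled atoms are, as drawn, boron B7, the chain carbons C3, C4 and C8, and the aldehyde atoms C9 and O2; at them C8-C9 and B7-O2 form, C3-B7 breaks, C4-C3 rises to a double bond, and C8-C4 and O2-C9 drop to single bonds. The labelled atoms bear 0.23 e less charge, whatever its sign, at the transition state than at the reactant end of the path. Of every 100 steps computed alike whose labelled atoms bear over 0.10 e less charge, signs aside, at the transition state, acetonitrile in the conductor-like model lowers the barrier in 31, leaves it about the same in 36 and raises it in 33: this step is one of the 33 with the higher barrier; in SMD acetonitrile raises this step's barrier.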